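`C/[C:5]([N:9]=[C:2]=N)=[C:7](\C)O`

Notes to self. The ring in which the bonds change has four atoms at the saddle point: C2, N9, C5 and C7. The starting material is `C/[C:5]([N:9]=[C:2]=N)=[C:7](\C)O`, an open chain. C5 and C7 are joined by a double bond, each carries a methyl group, and C7 also carries the hydroxyl group. N9 hangs on C5 and is doubly bonded to C2, which in turn is doubly bonded to a terminal nitrogen that bears a hydrogen.

The product is `[H]/N=[C:2]1/[N:9]=[C:5](C)[C:7]1(C)O`. Reading the two drawings side by side: C7-C2 forms, and that closes the chain. C7-C5 drops to a single bond. C5-N9 rises to a double bond. N9-C2 drops to a single bond. The outer nitrogen keeps its double bond to C2 and now stands outside the ring, while C7 ends up with four single bonds, to C2, C5, methyl and hydroxyl. So it is one new bond plus a shift of two double bonds around the four reacting atoms, and no hydrogen moves.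

The saddle point and the minima on both sides were optimised at B3LYP-D3(BJ)/def2-SVP in the gas phase; each other level is a single point on those structures. For the bookkeeping, energies are given in electronic energy at B3LYP-D3(BJ)/def2-SVP in the gas phase, unless something else is named, and a barrier is counted from the minimum at the reactant end of the path.

Questions to keep in view. How high is the climb to this saddle point at the level of the optimisation? What do the other two levels give for it? Which way does the reaction energy go at each level? How much does the dispersion term matter, and what does the change of functional and basis set do?

Barriers: with the saddle point and the minima on both sides kept as optimised at B3LYP-D3(BJ)/def2-SVP, the barrier in electronic energy above the minimum at the reactant end of the path in the gas phase comes to 57.0 kcal/mol at B3LYP/def2-SVP, 55.0 kcal/mol at M06-2X/def2-TZVP and 56.6 kcal/mol at B3LYP-D3(BJ)/def2-SVP.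

Reaction energies, taking the levels in turn. The calculation gives a reaction energy of 21.1 kcal/mol in electronic energy between the minima at the two ends of the path at B3LYP/def2-SVP//B3LYP-D3(BJ)/def2-SVP in the gas phase. Next it gives a reaction energy of 20.9 kcal/mol in electronic energy between the minima at the two ends of the path at B3LYP-D3(BJ)/def2-SVP in the gas phase. Then it gives a reaction energy of 16.2 kcal/mol in electronic energy between the minima at the two ends of the path at M06-2X/def2-TZVP//B3LYP-D3(BJ)/def2-SVP in the gas phase.

Now the shifts against the optimisation level. For the dispersion term, at B3LYP-D3(BJ)/def2-SVP, in electronic energy, the D3(BJ) dispersion term moves the barrier, counted from the minimum at the reactant end of the path, by 0.5 kcal/mol, which counts as about the same. For the other functional, going from B3LYP-D3(BJ)/def2-SVP to M06-2X/def2-TZVP//B3LYP-D3(BJ)/def2-SVP, in electronic energy in the gas phase, lowers the barrier, counted from the minimum at the reactant end of the path, by 1.6 kcal/mol.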